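Can you take me through this step atom by atom, and tell me what I can carry over to a further step of its class?

Gladly, and we begin with the groups at the reacting atoms, which the drawing shows directly: `FC(F)(F)[C:3]#[N+:2][O-:8].O=S(=O)(c1ccc(Cl)cc1)[C:1]#[N:6]>>O=S(=O)(c1ccc(Cl)cc1)[c:1]1[o:8][n:2][c:3](C(F)(F)F)[n:6]1`. As drawn, from left to right, this step is a 1,3-dipolar cycloaddition of a nitrile oxide to a nitrile.

The first molecule, `FC(F)(F)[C:3]#[N+:2][O-:8]`, is a nitrile oxide with a trifluoromethyl group on C3. C3 is joined by a triple bond to N2, which carries a formal positive charge, and N2 is joined to O8, which carries a formal negative charge. The second molecule, `O=S(=O)(c1ccc(Cl)cc1)[C:1]#[N:6]`, is a nitrile in which C1 is joined by a triple bond to N6. C1 is also bonded to the sulfur of a sulfonyl group, and that sulfur carries two oxygen atoms and a benzene ring with a chlorine atom para to the sulfur.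

The product, `O=S(=O)(c1ccc(Cl)cc1)[c:1]1[o:8][n:2][c:3](C(F)(F)F)[n:6]1`, is one molecule that holds a ring of five atoms, in the order C1, O8, N2, C3, N6. Two bonds form: C3-N6 joins the carbon of the nitrile oxide to the nitrogen of the nitrile, and O8-C1 joins the oxygen of the nitrile oxide to the carbon of the nitrile. As drawn, no bond breaks. C3-N2 drops to a double bond, and N6-C1 drops to a double bond. In the product, N2 and O8 carry no formal charge.

One set of geometries, optimised at B3LYP-D3(BJ)/def2-SVP, serves both levels; reaction energies are differences between the separate, relaxed molecules of the two sides; the energies are electronic, in the gas phase. For this step the calculation gives a reaction energy of -59.5 kcal/mol at B3LYP-D3(BJ)/def2-SVP and of -53.8 kcal/mol at B3LYP-D3(BJ)/def2-TZVP: a shift of +5.7 kcal/mol. Over 66 counted steps of this class, the shift has a median of +5.7 kcal/mol, eight of ten from +4.7 kcal/mol to +6.2 kcal/mol; this step is among those counted and lies inside that span. For a further step in this class, add 5.7 kcal/mol to the value at B3LYP-D3(BJ)/def2-SVP, and the result estimates that step's reaction energy at B3LYP-D3(BJ)/def2-TZVP, give or take 1.0 kcal/mol, as far as that span reaches from the median; that margin is on the change of level alone. On this step -59.5 kcal/mol plus 5.7 kcal/mol gives -53.8 kcal/mol, which is the value computed at B3LYP-D3(BJ)/def2-TZVP to the tenth.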